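`C/[N:3]=[N+:5](\C)[N-:6]C(=O)C(F)(F)F.FC(F)[C:1]#[CH:7]>>C[N:3]1[N:5](C)[N:6](C(=O)C(F)(F)F)[C:1](C(F)F)=[CH:7]1`

`COC(=O)[N-:6]/[N+:5](C)=[N:3]/C.FC(F)[C:1]#[CH:7]>>COC(=O)[N:6]1[N:5](C)[N:3](C)[CH:7]=[C:1]1C(F)F`

The two reactions shown share their class: either one, taken from left to right as drawn, is a 1,3-dipolar cycloaddition of an azimine to an alkyne.

One group separates the two structures: N6 carries a trifluoroacetyl group in the trifluoroacetyl member and a methoxycarbonyl group in the methoxycarbonyl member. On the left-hand side of each reaction stand two molecules. The azimine is an open chain of three nitrogens, N3, N5 and N6: N3 and N5 each carry a methyl group and are joined by a double bond, N5 has a formal positive charge, and N6 has a formal negative charge. The alkyne has a triple bond between C7, which carries hydrogen, and C1, which carries a difluoromethyl group. On the right-hand side of each reaction stands one molecule, a five-membered ring of N3, N5, N6, C1 and C7 with no formal charges. Two bonds form: N3-C7 and N6-C1. No bond between the drawn atoms is gone. N3-N5 drops to a single bond, and C7-C1 is a double bond on the right-hand side. The changed group is bonded to N6 through its carbonyl carbon on both sides. N6 is itself an atom whose bonds change: on the left-hand side it is the charged end of the chain, on the right-hand side a ring atom bonded to N5 and C1. The two groups part at the substituent on that carbonyl carbon, further off from N6: a trifluoromethyl group in the trifluoroacetyl member and a methoxy group in the methoxycarbonyl member.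

Neither kind of energy has structures of its own: structures and harmonic frequencies are those of B3LYP-D3(BJ)/def2-SVP; reaction energies are ranked with their signs, the more negative being the lower, and not ranked at 1.0 kcal/mol or less apart; the reaction energies compared come from the single level B3LYP-D3(BJ)/def2-SVP, for the gas phase; a reaction energy is, for both members, the difference between the separate, relaxed molecules of the two sides, left-hand side subtracted from right-hand side; the conditions behind a free energy are an ideal gas at 1 atm for each molecule, and 298.15 K; a product that is one molecule has less free motion than the two reactants had, and only the free energy counts that loss of entropy.

For the reaction energy in electronic energy the calculation returns -69.6 kcal/mol for the trifluoroacetyl member and -70.0 kcal/mol for the methoxycarbonyl member; with a difference of 0.4 kcal/mol no lower member is named.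

Taken in free energy, the reaction energy is -50.8 kcal/mol in the trifluoroacetyl member's case and -52.2 kcal/mol in the methoxycarbonyl member's: a difference of 1.4 kcal/mol, and the methoxycarbonyl member lies lower.

The methoxycarbonyl member's reaction energy less the trifluoroacetyl member's equals the energy of an exchange on paper, in which the methoxycarbonyl member's reaction runs forwards and the trifluoroacetyl member's backwards.

As the kind of energy changes, the trifluoroacetyl member's reaction energy shifts by +18.8 kcal/mol, the methoxycarbonyl member's by +17.8 kcal/mol: the difference goes from -0.4 kcal/mol to -1.4 kcal/mol, a change of 1.0 kcal/mol.

For this class the count runs over 570 pairs, which draw on 377 reactions: a reaction energy shifts by 17.1 kcal/mol in the median, a difference by 0.7 kcal/mol (sizes only); eight in ten differences change by 1.3 kcal/mol at most; a lower member is named in electronic energy in 447 pairs; in free energy that member stays lower in 418, gives way in 1, and the call is too close in 28; the pairs counted for the class include this pair.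

Given a further pair from this class, carry the difference in electronic energy over unchanged; eight times out of ten the difference in free energy lies within 1.3 kcal/mol of that; of the 447 ranked pairs the ranking survives in 418; one reaction energy alone shifts by 17.1 kcal/mol in the median, at least double the 0.7 kcal/mol of a difference; what is measured is the change of the kind of energy, not the error of the harmonic treatment.

This pair: a change of 1.0 kcal/mol in the difference, within the 1.3 kcal/mol that covers eight pairs in ten; no ranking can be given in electronic energy; in free energy the methoxycarbonyl member is the lower.

How often such an estimate holds was counted on some computed cases of the class; for further cases it may hold less often.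

On the same geometries the more reliable ωB97M-V/def2-TZVP gives electronic reaction energies of -65.8 kcal/mol for the trifluoroacetyl member and -67.7 kcal/mol for the methoxycarbonyl member. By those values the methoxycarbonyl member has the lower reaction energy.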